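`CC[C:1]1=[CH:9][CH:5]=[CH:3][C@@H:2]1[Si:4](C)(C)C>>CC[C@@:1]1([Si:4](C)(C)C)[CH:9]=[CH:5][CH:3]=[CH:2]1`

`C[Si:4](C)(C)[C@@H:2]1[CH:3]=[CH:5][CH:9]=[C:1]1c1ccco1>>C[Si:4](C)(C)[C@:1]1(c2ccco2)[CH:2]=[CH:3][CH:5]=[CH:9]1`

As drawn, from left to right, either reaction is a [1,5]-sigmatropic shift of a silyl group around a cyclopentadiene ring.

What stays the same in both reactions is the ring and the silyl group: the ethyl member and the 2-furyl member each start from a cyclopentadiene whose ring carbon C2 carries a hydrogen and a trimethylsilyl group, bound through Si4. C2 is the one ring carbon without a double bond. The two double bonds of the reactant are C1-C9 and C5-C3, while C9-C5 and C2-C3 are single bonds. In both reactions Si4-C1 forms and Si4-C2 breaks, so the silyl group passes from C2 to the neighbouring ring carbon C1. The ring bonds change with it: C2-C3 and C9-C5 each rise to a double bond, and C1-C9 and C5-C3 each drop to a single bond. The one group that differs is the substituent on C1: an ethyl group in the ethyl member, a furan ring attached through the carbon next to its oxygen in the 2-furyl member. That group sits directly on C1, the atom that gains the bond to silicon, and next to C2, the atom that loses it. Each product is again a cyclopentadiene, with the silyl group and the ethyl or 2-furyl group both on C1, while C2 keeps its hydrogen and is now part of a double bond.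

Either member's barrier starts from the reactant at its lowest located minimum; every barrier below is computed at B3LYP-D3(BJ)/def2-SVP in the gas phase; the geometries come from B3LYP-D3(BJ)/def2-SVP for both kinds of energy, the harmonic frequencies from the same level; gaps of 1.0 kcal/mol or less are left uncalled; for the free energies every molecule counts as an ideal gas at 1 atm and 298.15 K. For the ethyl member the barrier in electronic energy is 16.5 kcal/mol, for the 2-furyl member it is 17.4 kcal/mol: the two lie 0.9 kcal/mol apart, too close to call. In free energy, the ethyl member has a barrier of 16.9 kcal/mol and the 2-furyl member one of 18.6 kcal/mol; the ethyl member's is the lower by 1.7 kcal/mol. The ethyl member's barrier moves by +0.4 kcal/mol from electronic energy to free energy, the 2-furyl member's by +1.2 kcal/mol; the 2-furyl member's barrier less the ethyl member's makes a gap of +0.9 kcal/mol before the change and of +1.7 kcal/mol after, a move of 0.8 kcal/mol. For the 132 pairs counted in this class, which 107 reactions make up, barriers move by 0.5 kcal/mol in the median, gaps by 0.3 kcal/mol, each taken without its sign; in eight of ten pairs the gap moves by 0.6 kcal/mol at most; of the 98 pairs whose gap is called in electronic energy, the order is kept in free energy by 93, turned round by none and too close to call for 5; this pair is among those counted. Should a further pair of this class come up, take the gap in electronic energy as the estimate of the gap in free energy, usually to within 0.6 kcal/mol; the barriers themselves move somewhat further: 0.5 kcal/mol in the median against 0.3 kcal/mol, less than twice as far; what is counted is how the change of the kind of energy carries through a pair, not the error of the harmonic treatment. Worked on this pair: a move of 0.8 kcal/mol, beyond the 0.6 kcal/mol that eight of ten keep; the order of the two is too close to call in electronic energy and called in free energy, with the ethyl member the lower.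

How often such an estimate holds was counted on some computed cases of the class; for further cases it may hold less often.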